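Read the drawn reaction for the groups on and next to its reacting atoms: `c1cc(/[CH:9]=[CH:3]/[CH2:8][B:5]2OCCO2)co1>>c1cc([C@H:9]([CH:3]=[CH2:8])[B:5]2OCCO2)co1`. The step drawn here, read from left to right, is a 1,3-borotropic shift of an allylboron compound.

What stands at the carbon that holds boron? In the reactant `c1cc(/[CH:9]=[CH:3]/[CH2:8][B:5]2OCCO2)co1`, C8 is a methylene carbon with two hydrogens, bonded to B5 on one side and to C3 on the other. B5 carries no hydrogen, and besides C8 its neighbours are two oxygens.

What is the ring on boron? Those two oxygens are linked to each other through two methylene carbons, and with boron they close a five-membered ring. Every bond of this ring is drawn the same on both sides of the arrow.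

What stands at the other end of the three-carbon chain? C3 bears one hydrogen and is double-bonded to C9, and C9 bears one hydrogen and a furan ring. The furan, itself a five-membered ring with one oxygen, is attached through a ring carbon that has one carbon between it and that oxygen.

Which bonds change? B5-C8 breaks and B5-C9 forms, so boron comes to stand on the carbon that carries the furan ring. C3-C9 drops to a single bond, and C8-C3 rises to a double bond.

What is new in the product `[CH2:8]=[CH:3][C@H:9]([B:5]1OCCO1)c1ccoc1`? C9 is now a stereocentre bearing hydrogen, the furan ring, boron and a vinyl group made of C3 and C8, and C8 is a terminal methylene carbon.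

Geometries from B3LYP-D3(BJ)/def2-SVP; on them electronic energies in the gas phase, barriers from the reactant at its lowest located minimum. 43.1 kcal/mol at B3LYP-D3(BJ)/def2-SVP, 45.4 kcal/mol at B3LYP-D3(BJ)/def2-TZVP: this step's barrier moves by +2.3 kcal/mol between the two. Eight of ten of the 131 steps of its class computed alike show a move between +1.6 kcal/mol and +3.0 kcal/mol, with a median of +2.1 kcal/mol: this step lies inside that span. Add the class's median to a barrier at B3LYP-D3(BJ)/def2-SVP: in eight of ten or more of these steps the sum lay within 0.9 kcal/mol of the barrier at B3LYP-D3(BJ)/def2-TZVP; on a next step of the class allow for as much. On this step itself 43.1 kcal/mol with the median added gives 45.2 kcal/mol, 0.2 kcal/mol from the 45.4 kcal/mol at B3LYP-D3(BJ)/def2-TZVP: within that allowance; without the median added the miss is 2.3 kcal/mol; this step is one of the 131 steps counted.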